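Look at the two carbons that carry nitrogen in this drawing: `CC(=O)N(C)[C@@]1(C)C[C@@H:4]2[CH:7]=[CH:1][C@H:3]1[N:9]=[N:8]2>>CC(=O)N(C)[C@@]1(C)C[CH:4]=[CH:7][CH:1]=[CH:3]1.[N:8]#[N:9]`. C3 is bonded to N9, to C1 and to a quaternary ring carbon. That quaternary carbon bears a methyl group and an amide nitrogen, and the amide nitrogen carries a methyl group and an acetyl group. C4 is bonded to N8, to C7 and to a methylene. What joins the two ends? N8 and N9 share a double bond across one side, and C1 and C7, each with one hydrogen, share a double bond across the other.

The step drawn here, read from left to right, is a retro-Diels-Alder loss of dinitrogen from the bicyclic adduct of an azine and an alkene.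

What must change? Two bonds break, C4-N8 and N9-C3. C4-C7 rises to a double bond, and so does C3-C1, while C1-C7 drops to a single bond. N8 and N9 leave as dinitrogen.

How hard should that be? The forecaster reasoned that both carbon-nitrogen bonds should lengthen in concert. The forecaster argued that a six-electron cyclic reorganization should be easy to pass. The forecaster thought the acetamide group too remote to help the transition state. The forecaster also expected a strong driving force, since a nitrogen-nitrogen triple bond should form and the product should be a conjugated diene.

So how high is the saddle point?

What follows is electronic energy at ωB97M-V/def2-TZVP on geometries from B3LYP-D3(BJ)/def2-SVP in the gas phase wherever nothing else is named, with each barrier counted from the reactant at its lowest located minimum.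

Your starting number is a barrier of 10.2 kcal/mol in electronic energy above the reactant at its lowest located minimum at ωB97M-V/def2-TZVP//B3LYP-D3(BJ)/def2-SVP in the gas phase.

The blind forecast of 22.0 kcal/mol for the barrier in electronic energy above the reactant at its lowest located minimum at ωB97M-V/def2-TZVP//B3LYP-D3(BJ)/def2-SVP in the gas phase lies 11.8 kcal/mol over the calculated value.

What else can "the barrier" mean? Zero-point energy is the vibrational energy that a molecule keeps even in its lowest vibrational state. Put that term in and you have a barrier of 8.4 kcal/mol in electronic energy with zero-point energy above the reactant at its lowest located minimum at ωB97M-V/def2-TZVP//B3LYP-D3(BJ)/def2-SVP in the gas phase.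

Enthalpy is next, and there the step has a barrier of 8.6 kcal/mol in enthalpy above the reactant at its lowest located minimum at ωB97M-V/def2-TZVP//B3LYP-D3(BJ)/def2-SVP in the gas phase.

And free energy? The harmonic treatment brings a barrier of 8.1 kcal/mol in free energy (harmonic, 1 atm) above the reactant at its lowest located minimum at ωB97M-V/def2-TZVP//B3LYP-D3(BJ)/def2-SVP in the gas phase.

What about the low modes? Their treatment after Grimme brings a barrier of 8.2 kcal/mol in free energy (low modes after Grimme, 1 atm) above the reactant at its lowest located minimum at ωB97M-V/def2-TZVP//B3LYP-D3(BJ)/def2-SVP in the gas phase.

Now change the standard state. The harmonic treatment then has a barrier of 8.1 kcal/mol in free energy (harmonic, 1 M) above the reactant at its lowest located minimum at ωB97M-V/def2-TZVP//B3LYP-D3(BJ)/def2-SVP in the gas phase. The treatment after Grimme then has a barrier of 8.2 kcal/mol in free energy (low modes after Grimme, 1 M) above the reactant at its lowest located minimum at ωB97M-V/def2-TZVP//B3LYP-D3(BJ)/def2-SVP in the gas phase.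

Where does the step lead you?

The path shows a reaction energy in electronic energy between the minima at the two ends of the path at ωB97M-V/def2-TZVP//B3LYP-D3(BJ)/def2-SVP in the gas phase that comes to -37.9 kcal/mol.

The same path carries a reaction energy in electronic energy between the minima at the two ends of the path at B3LYP-D3(BJ)/def2-SVP in the gas phase that comes to -36.4 kcal/mol.

The two sides show a reaction energy in electronic energy between the separate, relaxed molecules of the two sides at ωB97M-V/def2-TZVP//B3LYP-D3(BJ)/def2-SVP in the gas phase that comes to -36.0 kcal/mol.

The blind forecast of -48.0 kcal/mol for the reaction energy in electronic energy between the separate, relaxed molecules of the two sides at ωB97M-V/def2-TZVP//B3LYP-D3(BJ)/def2-SVP in the gas phase lies 12.0 kcal/mol under the calculated value.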